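`CC[CH2:4][C:9](=[O:6])[N-:7][N+:1](C)(C)C`

Reading the drawing first: a propyl chain sits on the acyl carbon C9, with its methylene C4 as the atom bonded to C9. C9 also carries a double bond to O6 and a single bond to N7. N7 bears the formal negative charge and a single bond to N1, and N1 bears the formal positive charge and three methyl groups. The step as drawn: `CC[CH2:4][C:9](=[O:6])[N-:7][N+:1](C)(C)C>>CC[CH2:4][N:7]=[C:9]=[O:6].C[N:1](C)C`. As drawn, from left to right, this step is a Curtius-type rearrangement of an N-acyl aminimide, the carbon group passing from the acyl carbon to nitrogen as the tertiary amine leaves. The left side is one molecule, the aminimide `CC[CH2:4][C:9](=[O:6])[N-:7][N+:1](C)(C)C`, neutral overall, its two opposite formal charges on neighbouring nitrogens. The right side is two molecules with no formal charges: propyl isocyanate `CC[CH2:4][N:7]=[C:9]=[O:6]` and trimethylamine `C[N:1](C)C`. One new bond on the product side: C4-N7 forms. Two bonds are gone: C4-C9 breaks, and N7-N1 breaks. C9-N7, drawn single in the aminimide, rises to a double bond. In the isocyanate, C9 is bonded to N7 and O6 alone, and N7 to C4 and C9. In the amine, N1 has three bonds, all to methyl carbons. All energies are electronic energies in the gas phase; the two levels differ in how the energy is computed, not in the structures: the geometries are those of B3LYP-D3(BJ)/def2-SVP; reaction energies are differences between the separate, relaxed molecules of the two sides. From B3LYP/def2-SVP to B3LYP-D3(BJ)/def2-SVP this step's reaction energy goes from -25.7 kcal/mol to -18.3 kcal/mol; that is a shift of +7.4 kcal/mol. In this class, with 33 steps counted, the shift has its median at +7.6 kcal/mol; +7.3 kcal/mol to +8.0 kcal/mol holds eight of ten; among those counted, this step lies inside that span. With a further step of this class in hand, add 7.6 kcal/mol to the value at B3LYP/def2-SVP, and the result estimates that step's reaction energy at B3LYP-D3(BJ)/def2-SVP, usually to within 0.4 kcal/mol, as far as that span reaches from the median; the margin tells how well the one level can stand in for the other in this class, not how accurate either is. On this step: -25.7 kcal/mol plus 7.6 kcal/mol gives -18.1 kcal/mol; at B3LYP-D3(BJ)/def2-SVP the calculation gives -18.3 kcal/mol; the two values lie 0.2 kcal/mol apart, inside the margin; without the median shift the two values lie 7.4 kcal/mol apart.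

How often such an estimate holds was counted on some computed cases of the class; for further cases it may hold less often.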